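A: Start at the reactant end, with `C/N=C/[N-][N+]#Cc1ccc(Br)cc1`. The step as drawn, with labels, is `C/[N:1]=[CH:9]/[N-:2][N+:8]#[C:7]c1ccc(Br)cc1>>C[n:1]1[cH:9][n:2][n:8][c:7]1-c1ccc(Br)cc1`.

B: Read the left side for me, atom by atom.

A: An open chain. A methyl group stands on N1, N1 is double-bonded to C9, and C9 carries one hydrogen and is joined to N2. N2 holds the formal negative charge and is joined to N8, which holds the formal positive charge. N8 is triple-bonded to C7, and C7 carries the para-bromophenyl ring.

B: And the right side?

A: A five-membered ring made of N1, C9, N2, N8 and C7, with the methyl group on N1 and the bromophenyl ring on C7. Both formal charges are gone. Counting along the chain, N1, C9, N2, N8 and C7 make five atoms, so joining the two ends gives that ring.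

B: Name the step.

A: As drawn, from left to right, this step is a ring closure of an N-imidoyl nitrile imine to a 4H-1,2,4-triazole.

B: Which bond has to form?

A: C7-N1 forms, and it closes the ring. As drawn, C9-N1 drops to a single bond, N2-C9 rises to a double bond, and C7-N8 drops to a double bond.

B: That leaves the path to ask about. Which conventions do we count by?

A: Unless something else is named, barriers are counted from the minimum at the reactant end of the path and given in electronic energy, in the gas phase, at B3LYP-D3(BJ)/def2-SVP. By bond order is meant the Wiberg bond order in the IAO basis, by charge the IAO charge.

B: Where does the transition state lie?

A: The transition state lies at 18% of the stretch of the path in which the bonds change.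

B: What stands at C7 and N1 there?

A: Once 18% of the stretch of the path in which the bonds change lies behind, the electronic energy at B3LYP-D3(BJ)/def2-SVP in the gas phase has come to 6.0 kcal/mol above the minimum at the reactant end of the path; C7-N1 measures 2.46 Å (bond order 0.19).

B: How high is the barrier on this path?

A: The climb comes out as a barrier of 6.0 kcal/mol above the minimum at the reactant end of the path, in electronic energy at B3LYP-D3(BJ)/def2-SVP in the gas phase. Beside it stands a barrier of 4.8 kcal/mol above the minimum at the reactant end of the path, in electronic energy at ωB97M-V/def2-TZVP//B3LYP-D3(BJ)/def2-SVP in the gas phase.

B: How far has the forming bond come at that transition state?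

A: Early or late is judged here by the bond order: the forming bond has come 12% of its way at the transition state (early under 40%, late over 60%), which makes it early; the place on the way, in per cent of the stretch, is a second measure.

B: At what place in the stretch is C7-N1 half changed?

A: C7-N1 is half changed at 56% of the stretch of the path in which the bonds change.

B: And C7-N1 at the close of the stretch?

A: Once 98% of the stretch of the path in which the bonds change lies behind, the electronic energy at B3LYP-D3(BJ)/def2-SVP in the gas phase has come to 35.6 kcal/mol below the minimum at the reactant end of the path; C7-N1 measures 1.48 Å (bond order 1.12). The path goes on beyond the point at 98% of that stretch: the energy there is still 16.6 kcal/mol above the minimum at the product end of the path. The calculation gives a -52.2 kcal/mol reaction energy between the minima at the two ends of the path, in electronic energy at B3LYP-D3(BJ)/def2-SVP in the gas phase. With the geometries unchanged, a better level, ωB97M-V/def2-TZVP, gives this step a reaction energy of -60.8 kcal/mol.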